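`C[C:9]#[N+:1][C-:7](c1ccncc1)[CH:8]=[CH2:5]`

The bonds to make and break among C9, N1, C7, C8 and C5 stand in the labelled reaction `C[C:9]#[N+:1][C-:7](c1ccncc1)[CH:8]=[CH2:5]>>C[C:9]1=[N:1][C:7](c2ccncc2)=[CH:8][CH2:5]1`. The step drawn here, read from left to right, is a 1,5-electrocyclisation of a C-vinyl nitrile ylide.

The reactant is an open chain of five reacting atoms. C9 carries a methyl group and is joined to N1 by a triple bond. N1 bears the formal positive charge and has a single bond to C7. C7 bears the formal negative charge. Besides N1, it carries two groups: a pyridine ring, attached through the ring carbon opposite the ring nitrogen, and the vinyl group, whose inner carbon is C8 and whose methylene end is C5. C8 has one hydrogen and C5 has two. The pyridine nitrogen is not one of the labelled atoms, and the pyridine ring is drawn the same on both sides of the arrow.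

One new bond has to be made: C9-C5 forms, between the two ends of the chain. No bond is lost outright. C9-N1 goes from a triple bond to a double bond. C8-C5 drops to a single bond. C7-C8 rises to a double bond. C7-N1 is drawn as a single bond on both sides of the arrow. What is new in the product is a neutral five-membered ring closed through C9-C5, in which C5 is a ring methylene, C9 still bears the methyl group and C7 still bears the pyridine ring.

Barriers from the reactant at its lowest located minimum, in electronic energy, in the gas phase, on geometries optimised at B3LYP-D3(BJ)/def2-SVP. Between B3LYP-D3(BJ)/def2-SVP and B3LYP-D3(BJ)/def2-TZVP this step's barrier moves by -0.7 kcal/mol: from 11.8 kcal/mol to 11.1 kcal/mol. Its class, 66 steps computed alike, has a median of -0.7 kcal/mol for that change, with eight of ten from -1.2 kcal/mol to -0.5 kcal/mol: this step lies inside that span. The barrier at B3LYP-D3(BJ)/def2-SVP with the class's median added came within 0.5 kcal/mol of the barrier at B3LYP-D3(BJ)/def2-TZVP in eight of ten or more of these steps: allow for as much on a next step of the class. On this step itself 11.8 kcal/mol with the median added gives 11.1 kcal/mol, 0.0 kcal/mol from the 11.1 kcal/mol at B3LYP-D3(BJ)/def2-TZVP: within that allowance; with nothing added the two barriers lie 0.7 kcal/mol apart; this step is one of the 66 steps counted.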